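`CN(C)C(=O)[C@]1(C)C[C@@H:5]2[N:8]=[N:4][C@@:7]1(C)[N:9]=[N:1]2`

The reactant is a cage with three bridges between C5 and C7: an azo bridge of N8 and N4, a second azo bridge of N9 and N1, and a two-carbon bridge. C7 carries a methyl group and is bonded to a ring carbon that bears a further methyl group and the dimethylamide group. C5 carries one hydrogen and is bonded to a methylene group. The reaction as drawn is `CN(C)C(=O)[C@]1(C)C[C@@H:5]2[N:8]=[N:4][C@@:7]1(C)[N:9]=[N:1]2>>CN(C)C(=O)[C@]1(C)C[CH:5]=[N:8][N:4]=[C:7]1C.[N:1]#[N:9]`. As drawn, from left to right, this step is a retro-Diels-Alder loss of dinitrogen from the bicyclic adduct of an azine and an alkene.

Breaking C7-N9 and N1-C5 frees N1 and N9 as dinitrogen. In the drawn ring product, C7-N4 rises to a double bond, C5-N8 rises to a double bond and N8-N4 drops to a single bond.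

The forecaster pictured one cyclic shift of six electrons and no intermediate of any kind, so the whole change should occur in one stage. The forecaster reasoned that the dinitrogen triple bond and the release of the cage would drive the step strongly, and it concluded that the transition state should resemble the reactant and lie early. The forecaster judged that the conjugated ring left behind would limit the driving force, and it reasoned that the barrier should not be small. The forecaster reasoned that the substituted centre at C7 would better stabilise a developing carbon-nitrogen double bond. C7-N9 should then lengthen first and N1-C5 should follow in the same transition state.

What follows is electronic energy at B3LYP-D3(BJ)/def2-SVP in the gas phase wherever nothing else is named, with each barrier counted from the minimum at the reactant end of the path. Bond orders are Wiberg bond orders in the IAO basis and charges are IAO charges. The two bonds to watch along the path are those at C7 and C5: at 24% of the stretch of the path in which the bonds change the electronic energy at B3LYP-D3(BJ)/def2-SVP in the gas phase is 7.8 kcal/mol above the minimum at the reactant end of the path, with C7-N9 at 1.79 Å (bond order 0.61), N1-C5 at 1.72 Å (0.67).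

Where does the transition state lie? The transition state lies at 28% of the stretch of the path in which the bonds change. The blind forecast that the transition state would be early holds: judged by how far the bond changes have come, the transition state is early.

How high is the barrier? The calculation gives a barrier in electronic energy above the minimum at the reactant end of the path at ωB97M-V/def2-TZVP//B3LYP-D3(BJ)/def2-SVP in the gas phase that comes to 10.6 kcal/mol. Beside it stands a barrier in electronic energy above the minimum at the reactant end of the path at B3LYP-D3(BJ)/def2-SVP in the gas phase that comes to 8.0 kcal/mol. The blind forecast of 28.0 kcal/mol for the barrier in electronic energy above the minimum at the reactant end of the path at B3LYP-D3(BJ)/def2-SVP in the gas phase lies 20.0 kcal/mol over the calculated value.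

Do C7-N9 and N1-C5 change one after the other? C7-N9 reaches half of its change at 33% of the stretch of the path in which the bonds change, and N1-C5 reaches half of its change at 36% of that stretch. Regarding the sequence, the blind forecast that C7-N9 would change before N1-C5 along the path stays open: the calculation does not settle it. The forecast that the path would run in one stage holds: the path runs in one stage.

C7 and C5 are again the atoms to look at: at 100% of the stretch of the path in which the bonds change the electronic energy at B3LYP-D3(BJ)/def2-SVP in the gas phase is 23.0 kcal/mol below the minimum at the reactant end of the path, with C7-N9 at 2.45 Å (bond order 0.05), N1-C5 at 2.49 Å (0.05). At 100% of that stretch the path is not yet at its end: the energy there lies 18.6 kcal/mol above the minimum at the product end of the path. The step has a reaction energy in electronic energy between the minima at the two ends of the path at B3LYP-D3(BJ)/def2-SVP in the gas phase that comes to -41.6 kcal/mol.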